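`CS[C:9](=[S:8])[O:2][C@@H:6](CCc1cccnc1)[CH3:5]>>CS[C:9]([SH:8])=[O:2].c1cncc(CC[CH:6]=[CH2:5])c1`

`CS[C:9](=[S:8])[O:2][C@H:6](CCCOC(C)=O)[CH3:5]>>CS[C:9]([SH:8])=[O:2].CC(=O)OCCC[CH:6]=[CH2:5]`

The pair shown is made of two reactions of a single class: each time, from left to right as drawn, a Chugaev elimination.

Both reactions share the same thiocarbonyl end and give the same sulfur-containing product. On the left-hand side of each stands one molecule. In it, C9 carries a methylthio group, a double bond to S8 and a single bond to O2. O2 leads on to C6, a secondary carbon that also bears the methyl carbon C5, with H5 among that methyl group's hydrogens. On the right-hand side of each stand two molecules. One, identical in the two reactions, holds C9, O2, S8 and H5 along with the methylthio group. The other is a terminal alkene whose two alkene carbons are C5 and C6.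

The changes in bonding are the same for the two members. H5-S8 is a new bond on the right-hand side. H5-C5 is gone, and C6-O2 is gone. C5-C6 rises to a double bond, O2-C9 rises to a double bond, and C9-S8 drops to a single bond.

The one changed group stands at the end of the chain on C6: a pyridine ring in the 3-pyridyl member, an acetoxymethyl group in the acetoxymethyl member. On the left-hand side, two methylene carbons separate that group from C6, which places it further off, neither on an atom whose bonds change nor next to one. On the right-hand side it belongs to the alkene, again two methylene carbons from C6.

A difference of 1.0 kcal/mol or less is too close to call; above that, the lower reaction energy is the more negative or less positive one; right-hand side less left-hand side, taken between the separate, relaxed molecules of the two sides: that is either member's reaction energy; gas phase and electronic energy are common to the four reaction energies; at neither level is a structure relaxed again: reactants and products stand as optimised at B3LYP-D3(BJ)/def2-SVP.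

The reaction energies at B3LYP/def2-SVP are 7.1 kcal/mol (the 3-pyridyl member) and 12.1 kcal/mol (the acetoxymethyl member); the difference comes to 5.0 kcal/mol, and the lower value belongs to the 3-pyridyl member.

At B3LYP-D3(BJ)/def2-SVP the 3-pyridyl member shows a reaction energy of 18.4 kcal/mol, the acetoxymethyl member one of 21.1 kcal/mol, so that the 3-pyridyl member lies 2.7 kcal/mol lower.

Run the acetoxymethyl member's reaction forwards and the 3-pyridyl member's backwards, on paper: the energy of that exchange is the acetoxymethyl member's reaction energy less the 3-pyridyl member's.

Between B3LYP/def2-SVP and B3LYP-D3(BJ)/def2-SVP the shifts in reaction energy are +11.3 kcal/mol for the 3-pyridyl member, +9.0 kcal/mol for the acetoxymethyl member; the difference reads +5.0 kcal/mol at B3LYP/def2-SVP and +2.7 kcal/mol at B3LYP-D3(BJ)/def2-SVP and so changes by 2.3 kcal/mol.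

For 124 counted pairs from 141 reactions of the class, the median shift of a reaction energy is 7.5 kcal/mol in size, the median change of a difference 1.0 kcal/mol; eight in ten differences change by 2.0 kcal/mol or less; of 94 pairs with a lower member at B3LYP/def2-SVP, that member is still the lower at B3LYP-D3(BJ)/def2-SVP in 78, the other one in 3, and the call is too close in 13; the pairs counted for the class include this pair.

Looking ahead to the next pair of this class, estimate the difference at B3LYP-D3(BJ)/def2-SVP by the one at B3LYP/def2-SVP; eight times out of ten the two lie within 2.0 kcal/mol; in 78 of the 94 ranked pairs the lower member stays the same; a difference changes by 1.0 kcal/mol in the median, a reaction energy on its own shifts by 7.5 kcal/mol: at least twice as much; the accuracy of either level is not what these counts test.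

For this pair the rule is off by 2.3 kcal/mol, a miss outside the 2.0 kcal/mol that covers eight pairs in ten; the 3-pyridyl member stays the lower member, at B3LYP/def2-SVP and at B3LYP-D3(BJ)/def2-SVP.

How often such an estimate holds was counted on some computed cases of the class; for further cases it may hold less often.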